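In the reaction `CO[B:4](OC)[CH2:3]/[CH:5]=[CH:6]/Oc1ccccc1>>CO[B:4](OC)[C@@H:6](Oc1ccccc1)[CH:5]=[CH2:3]`, the boron atom B4 carries two methoxy groups and is bonded to the methylene carbon C3, which gives it three bonds as drawn. C3 is bonded to C5, and C5 is joined by a double bond to C6. C6 carries a phenoxy group through its oxygen, and the double bond is drawn as the E isomer. Boron and the phenoxy group therefore stand at opposite ends of a chain of three carbons. No atom in the reactant bears a formal charge.

The product `[CH2:3]=[CH:5][C@H:6](Oc1ccccc1)[B:4](OC)OC` has the same atoms in another arrangement. Boron now sits on C6, the carbon that carries the phenoxy group, while C3 has become the methylene end of a vinyl group. Both methoxy groups remain on boron, and the phenoxy group remains on C6. The hydrogens also stay where they were: two on C3 and one each on C5 and C6. The boron group is thus the one thing that changes its place, passing from one end of the chain to the other.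

At boron, B4-C6 forms and B4-C3 breaks. C5 remains bonded to both of its carbon neighbours, and what changes there is the position of the double bond: C3-C5 rises to a double bond and C5-C6 drops to a single bond. C6 ends up with four different groups, namely boron, oxygen, hydrogen and the vinyl carbon C5, and the product is drawn with one configuration at this new stereocentre. The reactant has no such centre.

How high is the saddle point that separates these two isomers?

Each number in a solvent rests on single points at the gas-phase geometries, in electronic energy at B3LYP-D3(BJ)/def2-SVP, and is set against the gas phase; the barrier is counted from the minimum at the reactant end of the path; up to 0.5 kcal/mol counts as about the same. The calculation gives a barrier of 42.2 kcal/mol in the gas phase. In acetonitrile the conductor-like model lowers the barrier by 0.6 kcal/mol and SMD lowers it by 0.3 kcal/mol: the second counts as about the same as in the gas phase. In toluene the conductor-like model lowers the barrier by 0.3 kcal/mol and SMD raises it by 0.2 kcal/mol: both count as about the same as in the gas phase. Acetonitrile and toluene leave the barrier about where the other does, 0.3 kcal/mol apart, both in the conductor-like model. The charges are IAO charges. The labelled atoms are the boron B4 and the chain carbons C3, C5 and C6, where B4-C6 forms, B4-C3 breaks, C3-C5 rises to a double bond and C5-C6 drops to a single bond. Signs aside, the labelled atoms bear 0.19 e less charge at the transition state than at the reactant end of the path. Take 100 steps computed alike whose labelled atoms bear over 0.10 e less charge, signs aside, at the transition state: acetonitrile in the conductor-like model lowers the barrier in 31 of them, leaves it about the same in 35 and raises it in 34; this step is among the 31 with the lower barrier; in SMD acetonitrile leaves this step's barrier about the same.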